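The reaction as drawn is `[CH:8]#[N+:3][S-:4].COC[C:9]#[N:2]>>COC[c:9]1[s:4][n:3][cH:8][n:2]1`. On the left, C8 carries one hydrogen and is triple-bonded to N3, which bears the positive charge and also holds S4, the atom with the negative charge. In the other molecule, C9 carries the methoxymethyl group and is triple-bonded to N2, which has no other neighbour. As drawn, from left to right, this step is a 1,3-dipolar cycloaddition of a nitrile sulfide to a nitrile. Two bonds form: C8-N2 and S4-C9. C8-N3 and N2-C9 start as triple bonds and end as ring bonds. The product is a five-membered ring of one sulfur, two nitrogens and two carbons, with the methoxymethyl group attached to the ring.

How high is the climb to the saddle point between these two molecules? Which kind of energy does a quoted figure stand for, and where does the count start? A synthetic chemist who is handed one number needs to ask all of that.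

Unless something else is named, an energy here is an electronic energy at ωB97M-V/def2-TZVP on geometries from B3LYP-D3(BJ)/def2-SVP in the gas phase, and a barrier is counted from the separated molecules. For this pair, the calculation arrives at a barrier in electronic energy above the separated molecules at ωB97M-V/def2-TZVP//B3LYP-D3(BJ)/def2-SVP in the gas phase that comes to 6.2 kcal/mol.

Now go through the kinds of energy one at a time. Zero-point energy is the vibrational energy that a molecule keeps even in its lowest state. With that term in the count, the step has a barrier in electronic energy with zero-point energy above the separated molecules at ωB97M-V/def2-TZVP//B3LYP-D3(BJ)/def2-SVP in the gas phase that comes to 7.7 kcal/mol. Enthalpy is next, and here the step shows a barrier in enthalpy above the separated molecules at ωB97M-V/def2-TZVP//B3LYP-D3(BJ)/def2-SVP in the gas phase that comes to 6.8 kcal/mol. Turning to free energy, we find a barrier in free energy (harmonic, 1 atm) above the separated molecules at ωB97M-V/def2-TZVP//B3LYP-D3(BJ)/def2-SVP in the gas phase that comes to 18.6 kcal/mol. The treatment of low modes comes next, with a barrier in free energy (low modes after Grimme, 1 atm) above the separated molecules at ωB97M-V/def2-TZVP//B3LYP-D3(BJ)/def2-SVP in the gas phase that comes to 18.9 kcal/mol. Changing the standard state brings a barrier in free energy (harmonic, 1 M) above the separated molecules at ωB97M-V/def2-TZVP//B3LYP-D3(BJ)/def2-SVP in the gas phase that comes to 16.7 kcal/mol. With both of those choices made, the step has a barrier in free energy (low modes after Grimme, 1 M) above the separated molecules at ωB97M-V/def2-TZVP//B3LYP-D3(BJ)/def2-SVP in the gas phase that comes to 17.0 kcal/mol.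

Those barriers count from the separated molecules. The two partners can also meet and form a complex, and that complex is a second place to start. Counted from there, the climb is a barrier in electronic energy above the complex of the two partners at ωB97M-V/def2-TZVP//B3LYP-D3(BJ)/def2-SVP in the gas phase that comes to 12.1 kcal/mol. The same start in free energy gives a barrier in free energy (harmonic, 1 atm) above the complex of the two partners at ωB97M-V/def2-TZVP//B3LYP-D3(BJ)/def2-SVP in the gas phase that comes to 16.1 kcal/mol. How far apart do the two starting points lie? Counted from the complex of the two partners the barrier in electronic energy at B3LYP-D3(BJ)/def2-SVP in the gas phase is 7.4 kcal/mol higher than counted from the separated molecules. Keep basis-set superposition in mind: with a double-zeta basis, partners that sit close use each other's basis functions, so the complex and the saddle point both come out a few kcal/mol too low relative to the separated molecules.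

That leaves the far end of the path, where the ring stands finished. The step delivers a reaction energy in electronic energy between the minima at the two ends of the path at ωB97M-V/def2-TZVP//B3LYP-D3(BJ)/def2-SVP in the gas phase that comes to -54.9 kcal/mol. The path also shows a reaction energy in electronic energy between the minima at the two ends of the path at B3LYP-D3(BJ)/def2-SVP in the gas phase that comes to -49.2 kcal/mol.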